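Which bonds have to be made and broken, and between which atoms, is read from the labels of the reaction as drawn: `C[C-:9]([N+:3](CC#N)=[CH2:10])[CH:6]=[C:2](C)[CH3:8]>>C/[C:9]([N:3](CC#N)[CH3:10])=[CH:6]/[C:2](C)=[CH2:8]`.

The step drawn here, read from left to right, is a [1,6] shift of hydrogen from a methyl group, cis to the dipole on the far carbon of the vinyl group, to the methylene end of a vinyl azomethine ylide, giving an N-methyl-1-aminodiene.

What is the molecule on the left? It is neutral overall, with a formal positive charge on N3 and a formal negative charge on C9. N3 is double-bonded to C10, a methylene end, and also bears a cyanomethyl group. C9 bears a methyl group and is single-bonded to C6, and C6, with one hydrogen of its own, is double-bonded to C2. C2 carries two methyl groups, and one of them is C8, the carbon that holds H8.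

What is new on the right? H8-C10 forms and H8-C8 breaks: H8 passes from C8 to C10. C10 is now a methyl group on N3, and C8 is a methylene end on C2. N3-C10 drops to a single bond, and N3 and C9 carry no formal charge.

What happens to the chain between them? C6-C9 rises to a double bond, C2-C6 drops to a single bond, and C8-C2 rises to a double bond.

Which atoms make up the diene? C9, C6, C2 and C8, in that order, with N3 on the C9 end.

One set of geometries, optimised at B3LYP-D3(BJ)/def2-SVP, serves both levels; reaction energies are differences between the reactant and the product, each at its lowest located minimum; all energies are electronic energies in the gas phase.

At M06-2X/def2-TZVP this step's reaction energy is -27.3 kcal/mol; at ωB97M-V/def2-TZVP it is -29.3 kcal/mol, a shift of -2.0 kcal/mol.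

Within the class, over 127 counted steps, the median shift is -1.7 kcal/mol and eight of ten fall between -2.6 kcal/mol and -1.0 kcal/mol; among those counted, this step lies inside that span.

As to a further step of the class, its reaction energy at M06-2X/def2-TZVP less 1.7 kcal/mol stands for the one at ωB97M-V/def2-TZVP; 0.9 kcal/mol is the margin (how far that span reaches from its median); the margin tells how well the one level can stand in for the other in this class, not how accurate either is; in this class the margin exceeds half of the median shift (0.9 kcal/mol against 1.7 kcal/mol): eight of ten counted steps shift the same way, by anything from -2.6 kcal/mol to -1.0 kcal/mol, so the rule gives the direction rather than the size.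

This step by the rule: -27.3 kcal/mol less 1.7 kcal/mol comes to -29.0 kcal/mol; the value computed at ωB97M-V/def2-TZVP is -29.3 kcal/mol, a gap of 0.3 kcal/mol, inside the margin; if the 1.7 kcal/mol is left out, the gap comes to 2.0 kcal/mol.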